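`C[C@:8]12[C@@H](C(F)(F)F)[C@H]([N+](=O)[O-])[C@H:4]([CH:6]=[N:7]1)[N:3]=[N:2]2>>C[C:8]1=[N:7][CH:6]=[CH:4][C@@H]([N+](=O)[O-])[C@@H]1C(F)(F)F.[N:3]#[N:2]`

`CC[C@@H]1[C@@H]([N+](=O)[O-])[C@H:4]2[CH:6]=[N:7][C@:8]1(C)[N:2]=[N:3]2>>CC[C@@H]1[C@@H]([N+](=O)[O-])[CH:4]=[CH:6][N:7]=[C:8]1C.[N:3]#[N:2]`

The two reactions shown share their class: either one, taken from left to right as drawn, is a retro-Diels-Alder loss of dinitrogen from the bridged adduct of an azine and an alkene or allene.

Both members share one frame on the left-hand side: a bridged cage with C8, which carries a methyl group, and C4, which carries a hydrogen, as its two bridgeheads. Three bridges of two atoms each join these bridgeheads: N2 and N3; N7 and C6; and two saturated ring carbons, one bearing the nitro group and the other bearing the group that varies. On the right-hand side of each reaction stand two separate molecules, and one of them is dinitrogen, made of N2 and N3. The other molecule is a single six-membered ring holding one nitrogen atom.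

In both reactions, C8-N2 breaks and N3-C4 breaks. N2-N3 rises to a triple bond. C8-N7 rises to a double bond, C4-C6 rises to a double bond, and C6-N7 drops to a single bond.

The one group that is changed stands on the ring carbon bonded to C8: a trifluoromethyl group in the trifluoromethyl member, an ethyl group in the ethyl member. On the left-hand side that ring carbon is next to the bridgehead C8. On the right-hand side it is next to C8 as the carbon of the C8-N7 double bond. On both sides C4 lies two ring bonds from that carbon, across the carbon bearing the nitro group.

For both members the reaction energy is taken between the separate, relaxed molecules of the two sides, right-hand side less left-hand side; reaction energies are ranked with their signs, the more negative being the lower, and not ranked at 1.0 kcal/mol or less apart; neither kind of energy has structures of its own: structures and harmonic frequencies are those of B3LYP-D3(BJ)/def2-SVP; neither the level nor the medium changes: each number is a reaction energy at B3LYP-D3(BJ)/def2-SVP in the gas phase; zero-point correction means adding, for each molecule, the energy that its harmonic vibrations keep at absolute zero.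

The trifluoromethyl member has a reaction energy of -35.4 kcal/mol in electronic energy, the ethyl member one of -33.4 kcal/mol: a difference of 2.0 kcal/mol, and the trifluoromethyl member lies lower.

The reaction energies in the zero-point-corrected energy are -39.2 kcal/mol (the trifluoromethyl member) and -37.5 kcal/mol (the ethyl member), so that the trifluoromethyl member lies 1.7 kcal/mol lower.

The difference, the ethyl member's reaction energy less the trifluoromethyl member's, is what a formal exchange would cost or give: the ethyl member's reaction forwards together with the trifluoromethyl member's backwards.

Between electronic energy and the zero-point-corrected energy the shifts in reaction energy are -3.8 kcal/mol for the trifluoromethyl member, -4.1 kcal/mol for the ethyl member; with its sign, the difference is +2.0 kcal/mol before and +1.7 kcal/mol after the change, 0.3 kcal/mol apart.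

For 416 counted pairs from 385 reactions of the class, a pair's difference changes by a median of 0.1 kcal/mol, against 4.1 kcal/mol for a reaction energy alone, both as sizes; in eight pairs out of ten the change is 0.2 kcal/mol or less; ranking is possible in electronic energy for 191 pairs: in the zero-point-corrected energy the ranking comes out the same in 183, opposite in none, too close to call in 8; the pairs counted for the class include this pair.

Looking ahead to the next pair of this class, the difference in the zero-point-corrected energy can be put equal to the one in electronic energy, a rule that is off by 0.2 kcal/mol or less eight times out of ten; the ranking is kept in 183 of 191 ranked pairs; single reaction energies are shifted at least twice as much, 4.1 kcal/mol against 0.1 kcal/mol in the median; the 0.2 kcal/mol reflects how the differences scatter, not how accurate the harmonic treatment is.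

This pair's own difference changes by 0.3 kcal/mol between the two settings, outside the rule's 0.2 kcal/mol; and the trifluoromethyl member keeps the lower reaction energy from electronic energy to the zero-point-corrected energy.

How often such an estimate holds was counted on some computed cases of the class; for further cases it may hold less often.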